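The reactant, `CO[C:2]1=[C:7](N(C)C(C)=O)[C@H:4]2CC[C@@H:5]1[C:9]2=[O:8]`, is a bicyclic ketone: a six-membered carbon ring spanned by a one-carbon bridge that is a carbonyl group. The bridge carbon is C9, with O8 as its oxygen, and it is bonded to the two bridgeheads, C4 and C5. Each bridgehead bears one hydrogen. One link between the bridgeheads runs through two methylene groups; the other runs through C7 and C2, which share a double bond. C7, next to C4, carries an amide nitrogen with its methyl and acetyl groups. C2, next to C5, carries the methoxy group. Both substituents stand one atom away from the bonds to C9.

Read across the arrow, the step is `CO[C:2]1=[C:7](N(C)C(C)=O)[C@H:4]2CC[C@@H:5]1[C:9]2=[O:8]>>CO[C:2]1=[CH:5]CC[CH:4]=[C:7]1N(C)C(C)=O.[C-:9]#[O+:8]`. The step drawn here, read from left to right, is a cheletropic loss of carbon monoxide from a cyclic ketone to a diene.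

Two bonds break, C4-C9 and C5-C9. C9 departs with O8 as carbon monoxide, `[C-]#[O+]`. What remains is the six-membered ring of `CO[C:2]1=[CH:5]CC[CH:4]=[C:7]1N(C)C(C)=O`. In that ring C4-C7 and C2-C5 each rise to a double bond, and C7-C2 drops to a single bond; in the departing carbon monoxide C9-O8 rises to a triple bond. The amide nitrogen stays on C7 and the methoxy group on C2, which are now the two inner carbons of the diene.

The setting, unless another is named: electronic energy, B3LYP-D3(BJ)/def2-SVP, the gas phase, with a barrier measured from the minimum at the reactant end of the path. By bond order is meant the Wiberg bond order in the IAO basis, by charge the IAO charge. The drawn structures leave three matters open: where along the path the transition state stands, how high it lies, and how far the two breaking bonds have come there.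

The atom to watch along the path is C9, with its bonds to C4 and C5. Once 27% of the stretch of the path in which the bonds change lies behind, the electronic energy at B3LYP-D3(BJ)/def2-SVP in the gas phase has come to 25.3 kcal/mol above the minimum at the reactant end of the path; C4-C9 measures 1.83 Å (bond order 0.69), C5-C9 measures 1.92 Å (0.63).

Where on the path does the transition state lie? The transition state is reached at 46% of the stretch of the path in which the bonds change.

How high does it stand? The calculation gives a barrier of 31.9 kcal/mol at B3LYP-D3(BJ)/def2-SVP in the gas phase, in electronic energy, above the minimum at the reactant end of the path. Beside it stands a barrier of 35.1 kcal/mol at ωB97M-V/def2-TZVP//B3LYP-D3(BJ)/def2-SVP in the gas phase, in electronic energy, above the minimum at the reactant end of the path.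

How far have the two breaking bonds come at that point? Early or late is judged here by the bond orders: on average the two breaking bonds have come 55% of their way at the transition state (early under 40%, late over 60%), which makes it central; the place on the way, in per cent of the stretch, is a second measure. Along the path the bonds change in one stage.

C9 remains the atom to watch, through C4-C9 and C5-C9. Once 97% of the stretch of the path in which the bonds change lies behind, the electronic energy at B3LYP-D3(BJ)/def2-SVP in the gas phase has come to 16.0 kcal/mol above the minimum at the reactant end of the path; C4-C9 measures 2.61 Å (bond order 0.06), C5-C9 measures 2.65 Å (0.06). At 97% of that stretch the path is not yet at its end: the energy there lies 13.0 kcal/mol above the minimum at the product end of the path. In the calculation the step carries a 3.0 kcal/mol reaction energy at B3LYP-D3(BJ)/def2-SVP in the gas phase, in electronic energy, between the minima at the two ends of the path. This step's reaction energy is better taken from ωB97M-V/def2-TZVP, which on the same geometries gives +0.4 kcal/mol.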